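Bonds to make in `O=C[C:8]([CH:2]=[CH2:6])=[CH2:1].CC(=O)OC[CH:5]=[O:4]>>CC(=O)OC[C@H:5]1[CH2:6][CH:2]=[C:8](C=O)[CH2:1][O:4]1`: C6-C5 and C1-O4, the two that form. Alongside them, C5-O4 drops to a single bond, C6-C2 drops to a single bond, C8-C1 drops to a single bond, and C2-C8 rises to a double bond.

The step drawn here, read from left to right, is a hetero-Diels-Alder reaction of a diene with a heterodienophile.

In the diene `[CH2:6]=[CH:2][C:8](=[CH2:1])C=O` the formyl group stands on C8; in the heterodienophile `CC(=O)OC[CH:5]=[O:4]` the acetoxymethyl group stands on C5. C1, C8, C2, C6, C5 and O4 make up the six-membered ring of `CC(=O)OC[C@H:5]1[CH2:6][CH:2]=[C:8](C=O)[CH2:1][O:4]1`, which keeps the formyl group on C8 and the acetoxymethyl group on C5. The saddle point on this path is the exo one, and its reacting atoms form a ring of six.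

How high is this step? There is one saddle point, yet "the barrier" can be quoted as several numbers. Which kind of energy is meant, which level, which medium, and where does each number land?

The setting, unless another is named: electronic energy, ωB97M-V/def2-TZVP//B3LYP-D3(BJ)/def2-SVP, the gas phase, with a barrier measured from the separated molecules. In that setting the climb comes out as a barrier of 22.1 kcal/mol above the separated molecules, in electronic energy at ωB97M-V/def2-TZVP//B3LYP-D3(BJ)/def2-SVP in the gas phase. Note to self: this bare electronic number is the reference for everything below.

Zero-point energy is the vibrational energy a molecule holds even at absolute zero. With it included, the step shows a barrier of 24.0 kcal/mol above the separated molecules, in electronic energy with zero-point energy at ωB97M-V/def2-TZVP//B3LYP-D3(BJ)/def2-SVP in the gas phase. Enthalpy brings a barrier of 23.2 kcal/mol above the separated molecules, in enthalpy at ωB97M-V/def2-TZVP//B3LYP-D3(BJ)/def2-SVP in the gas phase. Free energy, harmonic at first, gives a barrier of 37.0 kcal/mol above the separated molecules, in free energy (harmonic, 1 atm) at ωB97M-V/def2-TZVP//B3LYP-D3(BJ)/def2-SVP in the gas phase. Handling the low modes after Grimme, the step has a barrier of 38.1 kcal/mol above the separated molecules, in free energy (low modes after Grimme, 1 atm) at ωB97M-V/def2-TZVP//B3LYP-D3(BJ)/def2-SVP in the gas phase. Changing the standard state for the harmonic treatment brings a barrier of 35.1 kcal/mol above the separated molecules, in free energy (harmonic, 1 M) at ωB97M-V/def2-TZVP//B3LYP-D3(BJ)/def2-SVP in the gas phase. The same switch for the low-mode treatment comes to a barrier of 36.2 kcal/mol above the separated molecules, in free energy (low modes after Grimme, 1 M) at ωB97M-V/def2-TZVP//B3LYP-D3(BJ)/def2-SVP in the gas phase.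

Now hold the geometries fixed and swap the level used for the energy. The barrier in electronic energy above the separated molecules in the gas phase, always with the saddle point and the minima on both sides as optimised at B3LYP-D3(BJ)/def2-SVP, comes to 16.3 kcal/mol at B3LYP-D3(BJ)/def2-SVP, 21.6 kcal/mol at M06-2X/def2-TZVP, 20.1 kcal/mol at ωB97X-D/def2-SVP and 22.1 kcal/mol at ωB97M-V/def2-TZVP. Two of these are worth writing down as shifts. Here, with B3LYP-D3(BJ)/def2-SVP as the reference, M06-2X/def2-TZVP//B3LYP-D3(BJ)/def2-SVP gives a barrier, counted from the separated molecules, that is 5.3 kcal/mol higher, in electronic energy in the gas phase. Likewise, with B3LYP-D3(BJ)/def2-SVP as the reference, ωB97X-D/def2-SVP//B3LYP-D3(BJ)/def2-SVP gives a barrier, counted from the separated molecules, that is 3.8 kcal/mol higher, in electronic energy in the gas phase.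

The medium comes last. There are four continuum treatments to go through, two for each solvent. To begin, going from the gas phase to a conductor-like polarizable continuum model of acetonitrile at B3LYP-D3(BJ)/def2-SVP, in electronic energy, raises the barrier, counted from the separated molecules, by 1.6 kcal/mol. Next, going from the gas phase to the SMD (solvation model based on density) continuum model of acetonitrile at B3LYP-D3(BJ)/def2-SVP, in electronic energy, moves the barrier, counted from the separated molecules, by 0.9 kcal/mol: the two values count as about the same. Then, going from the gas phase to a conductor-like polarizable continuum model of toluene at B3LYP-D3(BJ)/def2-SVP, in electronic energy, moves the barrier, counted from the separated molecules, by 0.8 kcal/mol: the two values count as about the same. And finally, going from the gas phase to the SMD (solvation model based on density) continuum model of toluene at B3LYP-D3(BJ)/def2-SVP, in electronic energy, moves the barrier, counted from the separated molecules, by 0.4 kcal/mol: the two values count as about the same.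

Where does the step lead?

The step shows a reaction energy of -22.4 kcal/mol between the minima at the two ends of the path, in electronic energy at B3LYP-D3(BJ)/def2-SVP in the gas phase.

The step has a reaction energy of -23.6 kcal/mol between the minima at the two ends of the path, in electronic energy at ωB97M-V/def2-TZVP//B3LYP-D3(BJ)/def2-SVP in the gas phase.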